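Both nitrogen atoms that react carry a group: in the nitrone `C1CC1[N+:4](=[CH2:8])[O-:1]` a cyclopropyl group sits on N4, which is also bonded to the oxygen O1 and to the methylene end C8, and in the imine `N#CC[N:5]=[CH2:7]` a cyanomethyl group sits on N5, which is bonded to the methylene end C7. The step as drawn is `C1CC1[N+:4](=[CH2:8])[O-:1].N#CC[N:5]=[CH2:7]>>N#CC[N:5]1[O:1][N:4](C2CC2)[CH2:8][CH2:7]1`. As drawn, from left to right, this step is a 1,3-dipolar cycloaddition of a nitrone to an imine. This way round is one of two ways in which these two partners could add; calculation alone does not settle which way such partners take in an experiment. The nitrone is a neutral molecule with two formal charges, the positive one on N4 and the negative one on O1. Two bonds form: C8-C7 joins the two methylene carbons, and O1-N5 joins the oxygen of the nitrone to the nitrogen of the imine. C8-N4 drops to a single bond. C7-N5 drops to a single bond as well. Both formal charges are absent from `N#CC[N:5]1[O:1][N:4](C2CC2)[CH2:8][CH2:7]1`, a ring of five atoms in which O1 stands between N4 and N5, and the methylene carbons C8 and C7 complete the ring. Barriers are told in electronic energy, at B3LYP-D3(BJ)/def2-SVP; the zero of every barrier is the separated molecules; a solvent model enters by single points alone, on the geometries optimised in the gas phase. For this step a barrier of 16.0 kcal/mol in the gas phase stands beside one of 17.6 kcal/mol in a conductor-like polarizable continuum model of acetonitrile: a change of +1.6 kcal/mol. Among the steps counted for the class, 63 in all, this change of medium moves the barrier by +3.7 kcal/mol in the median; +2.4 kcal/mol to +4.8 kcal/mol covers eight of ten steps; this step is not one of the counted; it lies below that span; most steps with a note of their own were left out of such counts, and so was this one. For a further step that belongs to this class, its barrier in the gas phase plus 3.7 kcal/mol stands for the one in the conductor-like model of acetonitrile, in most cases within 1.3 kcal/mol (so far does the span reach from its median); the margin speaks of the shift alone and leaves open whether the continuum model is right. Carried out on this step, the rule gives 16.0 kcal/mol plus 3.7 kcal/mol, that is 19.7 kcal/mol, beside 17.6 kcal/mol computed in the conductor-like model of acetonitrile; the gap, 2.1 kcal/mol, lies outside the margin; the barrier in the gas phase, left as it is, lies 1.6 kcal/mol from the value computed in the conductor-like model of acetonitrile: nearer than the rule's estimate.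

How often such an estimate holds was counted on some computed cases of the class; for further cases it may hold less often.

The transition state computed for this step is the endo one.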